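`C[Se@:7](=[O:3])[C:2]1(c2cccnc2)CC[CH2:1]1`

The bonds to account for are H1-O3, H1-C1 and C2-Se7, and all three stand in this reaction: `C[Se@:7](=[O:3])[C:2]1(c2cccnc2)CC[CH2:1]1>>C[Se:7][OH:3].c1cncc([C:2]2=[CH:1]CC2)c1`. The step drawn here, read from left to right, is a selenoxide syn elimination. The starting molecule is `C[Se@:7](=[O:3])[C:2]1(c2cccnc2)CC[CH2:1]1`. Its selenium, Se7, carries a methyl group, the doubly bonded oxygen O3 and the ring carbon C2. C2 belongs to a four-membered carbon ring and also bears a pyridine ring, joined through a carbon with one ring carbon between it and the nitrogen. C1 is a methylene carbon of the four-membered ring, bonded to C2, and H1 is one of its two hydrogens. H1-C1 breaks and H1-O3 forms, and C2-Se7 breaks. Two molecules come out. The cyclobutene `[CH:1]1=[C:2](c2cccnc2)CC1` has C1-C2 as its new double bond, with the pyridine ring on C2 and one hydrogen on C1. In `C[Se:7][OH:3]`, Se7-O3 drops to a single bond, and O3 now bears the former H1 as a hydroxyl group on Se7.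

Barriers from the reactant at its lowest located minimum, in electronic energy, in the gas phase, on geometries optimised at B3LYP-D3(BJ)/def2-SVP. From B3LYP-D3(BJ)/def2-SVP to ωB97M-V/def2-TZVP this step's barrier goes from 17.2 kcal/mol to 27.0 kcal/mol: by +9.8 kcal/mol. In its class 151 steps are computed alike, median move +7.8 kcal/mol; between +6.2 kcal/mol and +9.4 kcal/mol fall eight of ten moves: this step lies over the upper end of that span. The barrier at ωB97M-V/def2-TZVP of a next step computed alike is estimated by its barrier at B3LYP-D3(BJ)/def2-SVP with the class's median added, give or take 1.6 kcal/mol: the sum lay that near in eight of ten or more of the steps counted. Left as they are, this step's two barriers are 9.8 kcal/mol apart; the sum comes to 25.0 kcal/mol with the median, 2.0 kcal/mol away: outside the allowance. This step is itself among the 151 steps counted.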